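Which groups sit on or next to the reacting atoms in `FC(F)(F)[C:3](CCCC/[CH:6]=[CH:7]/[CH:9]=[CH2:4])=[CH2:1]>>FC(F)(F)[C@:3]12CCCC[C@H:6]1[CH:7]=[CH:9][CH2:4][CH2:1]2`? C3 carries the trifluoromethyl group and is joined by a double bond to C1, a methylene end with no substituent. C3 also carries a chain of four methylene groups, and the other end of that chain stands on C6. C6 bears one hydrogen and is joined by a double bond to C7. C7 bears one hydrogen and is joined by a single bond to C9. C9 bears one hydrogen and is joined by a double bond to C4, a second methylene end. C7, C9 and C4 carry no substituent.

What kind of molecule is the reactant? It is one open chain with no ring, and it holds two unsaturated parts. The diene runs from C6 through C7 and C9 to C4, and the alkene is the pair C3 and C1. The four methylene groups link these two parts, from C3 to C6.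

As drawn, from left to right, this step is an intramolecular Diels-Alder reaction.

Which bonds form? Two bonds form. C4-C1 forms between the two methylene ends. C6-C3 forms between the diene carbon that holds the chain and the alkene carbon that holds the trifluoromethyl group. No bond breaks as drawn.

What happens to the bonds already there? C1-C3 drops to a single bond. C4-C9 drops to a single bond, and so does C7-C6. C9-C7 rises to a double bond, the one double bond left in the product.

What does the product look like? It is `FC(F)(F)[C@:3]12CCCC[C@H:6]1[CH:7]=[CH:9][CH2:4][CH2:1]2`, with two six-membered rings that share the bond between C3 and C6. One ring runs through C3, C1, C4, C9, C7 and C6. The other runs through C3, the four methylene groups of the chain, and C6. C3 now has four carbon neighbours and no hydrogen, and the trifluoromethyl group stays on it. C6 keeps its hydrogen. C1 and C4 are now methylene groups inside the ring.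

What shape does the ring of the reacting atoms take at the saddle point? It is cis.

Energies are electronic, at B3LYP-D3(BJ)/def2-SVP in the gas phase, counted from the minimum at the reactant end of the path; how far a bond has come means the share made of its change in Wiberg bond order between the path's two ends. 20.2 kcal/mol is the barrier, -39.2 kcal/mol the reaction energy. At the saddle point C4-C1 measures 2.18 Å (bond order 0.40) and C6-C3 measures 2.46 Å (bond order 0.26). 34%: so far, on the mean, the two forming bonds have come at the saddle point; over 166 steps of the class, computed alike, the median is 35%, and the middle eight tenths run from 33% to 38%: this step lies at the lower edge of that span, within a point of its end. These steps split at their median reaction energy, -36.3 kcal/mol: the more downhill half has its saddle points at a median of 34%, the other half at 37%: in this class the bonds have come less far at the saddle points of the more downhill steps; this step is of the more downhill half. Taken class by class, 87 classes computed alike: the classes' saddle points lie at a median of 27% in the third with the most downhill median reaction energies (-107.9 kcal/mol to -31.5 kcal/mol), 39% in the middle third, 51% in the third at the uphill end (-9.5 kcal/mol to +39.7 kcal/mol); this step's class, at -36.3 kcal/mol, belongs to the first third; for related steps textbooks know this direction, the more downhill the earlier the saddle point, as the Hammond postulate. On a next step of this step's class allow for 3 points to either side of the class's median: eight of ten or more of its steps lie within that; less far the more downhill that next step is.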